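How high is the barrier of this step, and which of the numbers I could quote deserves that name?

Look at the drawing before anything else: `COC(=O)C[N+:7](=[CH2:1])[O-:5].FC(F)[C:8]#[CH:9]>>COC(=O)C[N:7]1[CH2:1][CH:9]=[C:8](C(F)F)[O:5]1`. On the left, C1 is an unsubstituted methylene end bonded to N7. N7 bears the formal plus charge, O5 bears the formal minus charge, and a methylene group leads from N7 to the ester group. In the partner, C9 is the terminal carbon with its hydrogen, and C8 carries the difluoromethyl group.

The step drawn here, read from left to right, is a 1,3-dipolar cycloaddition of a nitrone to an alkyne.

C1-C9 and O5-C8 form, and a ring of five atoms closes through N7, C1, C9, C8 and O5. C1-N7 drops to a single bond, and C9-C8 is drawn as a double bond in the product.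

The forecaster reasoned that the difluoromethyl group would lower the alkyne orbitals and ease the interaction with the nitrone. It reasoned that the alkyne would have to bend at the saddle point. The forecaster judged that the remote ester group should raise the barrier slightly. It argued that the step should release energy, since two pi bonds would give way to two new single bonds.

Now for the height of the climb: what follows is electronic energy at ωB97M-V/def2-TZVP on geometries from B3LYP-D3(BJ)/def2-SVP in the gas phase wherever nothing else is named, with each barrier counted from the separated molecules. The calculation finds a barrier in electronic energy above the separated molecules at ωB97M-V/def2-TZVP//B3LYP-D3(BJ)/def2-SVP in the gas phase that comes to 6.6 kcal/mol.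

The blind forecast of 15.0 kcal/mol for the barrier in electronic energy above the separated molecules at ωB97M-V/def2-TZVP//B3LYP-D3(BJ)/def2-SVP in the gas phase was 8.4 kcal/mol too high.

You can now walk through the kinds of energy for that one saddle point. With zero-point energy included, the computed figure is a barrier in electronic energy with zero-point energy above the separated molecules at ωB97M-V/def2-TZVP//B3LYP-D3(BJ)/def2-SVP in the gas phase that comes to 8.0 kcal/mol. Enthalpy brings a barrier in enthalpy above the separated molecules at ωB97M-V/def2-TZVP//B3LYP-D3(BJ)/def2-SVP in the gas phase that comes to 7.4 kcal/mol. Free energy comes next, with a barrier in free energy (harmonic, 1 atm) above the separated molecules at ωB97M-V/def2-TZVP//B3LYP-D3(BJ)/def2-SVP in the gas phase that comes to 21.2 kcal/mol.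

Grimme's treatment of low modes gives each vibration an entropy between that of a harmonic oscillator and that of a free rotor, with softer vibrations closer to the rotor, while zero-point energy and enthalpy stay harmonic. That treatment brings a barrier in free energy (low modes after Grimme, 1 atm) above the separated molecules at ωB97M-V/def2-TZVP//B3LYP-D3(BJ)/def2-SVP in the gas phase that comes to 21.7 kcal/mol.

One further choice is the standard state, and the harmonic route then reaches a barrier in free energy (harmonic, 1 M) above the separated molecules at ωB97M-V/def2-TZVP//B3LYP-D3(BJ)/def2-SVP in the gas phase that comes to 19.3 kcal/mol. The route after Grimme reaches a barrier in free energy (low modes after Grimme, 1 M) above the separated molecules at ωB97M-V/def2-TZVP//B3LYP-D3(BJ)/def2-SVP in the gas phase that comes to 19.8 kcal/mol.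

So every one of these is the barrier, once you say which kind of energy you mean. Now to where the step leads.

The path ends with a reaction energy in electronic energy between the minima at the two ends of the path at ωB97M-V/def2-TZVP//B3LYP-D3(BJ)/def2-SVP in the gas phase that comes to -50.0 kcal/mol. The geometry method reports a reaction energy in electronic energy between the minima at the two ends of the path at B3LYP-D3(BJ)/def2-SVP in the gas phase that comes to -48.0 kcal/mol. Another count yields a reaction energy in electronic energy between the separate, relaxed molecules of the two sides at ωB97M-V/def2-TZVP//B3LYP-D3(BJ)/def2-SVP in the gas phase that comes to -57.3 kcal/mol.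

The blind forecast of -45.0 kcal/mol for the reaction energy in electronic energy between the separate, relaxed molecules of the two sides at ωB97M-V/def2-TZVP//B3LYP-D3(BJ)/def2-SVP in the gas phase was 12.3 kcal/mol too high.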